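`C[CH:2]=[N+:3]=[N-:1].CC(=O)C1=CC(=O)[CH:5]=[CH:4]C1=O`

Look at the ring of five atoms in which everything happens: N1, N3 and C2 of `C[CH:2]=[N+:3]=[N-:1]`, and C4 and C5 of `CC(=O)C1=CC(=O)[CH:5]=[CH:4]C1=O`. N1 and C2 are the two ends of the three-atom unit, with N3 between them. C4 and C5 are joined by a double bond in a six-membered ring that also carries two carbonyl groups and an acetyl group. What must change to reach `CC(=O)C1=CC(=O)[C@H:5]2[N:1]=[N:3][C@@H:2](C)[C@H:4]2C1=O`? C2-C4 forms and N1-C5 forms, and C4-C5 and C2-N3 each drop to a single bond. A new five-membered ring stands fused to the old ring.

Now ask yourself: how high is the barrier of this step? And what do you mean by the barrier? You need a convention to begin with, and here it is: barriers are counted from the separated molecules; unless something else is named they are given in electronic energy, in the gas phase, at ωB97M-V/def2-TZVP//B3LYP-D3(BJ)/def2-SVP. In that convention the saddle point stands for a 4.7 kcal/mol barrier in electronic energy above the separated molecules at ωB97M-V/def2-TZVP//B3LYP-D3(BJ)/def2-SVP in the gas phase.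

What happens as you walk through the kinds of energy? Start with the vibrations at rest: going from electronic energy to electronic energy with zero-point energy at B3LYP-D3(BJ)/def2-SVP in the gas phase raises the barrier, counted from the separated molecules, by 1.7 kcal/mol. Next the thermal terms: going from electronic energy to enthalpy at B3LYP-D3(BJ)/def2-SVP in the gas phase moves the barrier, counted from the separated molecules, by 0.9 kcal/mol, which counts as about the same. At the level of the single points you then read a 5.6 kcal/mol barrier in enthalpy above the separated molecules at ωB97M-V/def2-TZVP//B3LYP-D3(BJ)/def2-SVP in the gas phase. Then comes the free energy, and the same saddle point now means a 19.7 kcal/mol barrier in free energy (harmonic, 1 atm) above the separated molecules at ωB97M-V/def2-TZVP//B3LYP-D3(BJ)/def2-SVP in the gas phase.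

How are the softest vibrations handled? In the treatment after Grimme the entropy of each vibration is placed between that of a harmonic oscillator and that of a free rotor, moving toward the rotor as the vibration gets softer, while zero-point energy and enthalpy remain harmonic. With it the calculation gives a 20.2 kcal/mol barrier in free energy (low modes after Grimme, 1 atm) above the separated molecules at ωB97M-V/def2-TZVP//B3LYP-D3(BJ)/def2-SVP in the gas phase. Does the standard state matter? Change it, and you get an 18.3 kcal/mol barrier in free energy (low modes after Grimme, 1 M) above the separated molecules at ωB97M-V/def2-TZVP//B3LYP-D3(BJ)/def2-SVP in the gas phase.

One question is left: from where do you count? The two molecules form a complex on their way to the saddle point, and that complex is a zero of its own. Counted from there, you find a 12.8 kcal/mol barrier in electronic energy above the complex of the two partners at ωB97M-V/def2-TZVP//B3LYP-D3(BJ)/def2-SVP in the gas phase. In free energy with the soft modes treated after Grimme, the same zero yields a 14.7 kcal/mol barrier in free energy (low modes after Grimme, 1 atm) above the complex of the two partners at ωB97M-V/def2-TZVP//B3LYP-D3(BJ)/def2-SVP in the gas phase. How far apart do the two zeros lie at the level of the geometry? There, counted from the complex of the two partners the barrier in electronic energy at B3LYP-D3(BJ)/def2-SVP in the gas phase is 11.1 kcal/mol higher than counted from the separated molecules. The depth of the complex is no sharp number here: in a double-zeta basis close partners borrow each other's basis functions, and that lowers both the complex and the transition state by a few kcal/mol against the separated molecules.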